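`CC(C)N1C(=O)CC(C)(C)c2c[c:3]([CH3:8])[c:10](-[c:9]3[c:2]([O:7]C)ccc([C@H]4C[C@@H]4C(=O)O)[cH:4]3)[cH:1]c21`

A pair of benzene rings is joined here by the single bond C9-C10. `CC(C)N1C(=O)CC(C)(C)c2c[c:3]([CH3:8])[c:10](-[c:9]3[c:2]([O:7]C)ccc([C@H]4C[C@@H]4C(=O)O)[cH:4]3)[cH:1]c21` The ring holding C10 is fused to a lactam ring, with an isopropyl group on the lactam nitrogen and a pair of methyl groups on the carbon at the far end of that ring. The nitrogen is bonded to the ring carbon next to C1. The ring holding C9 carries a methoxy group and, across the ring from it, a cyclopropane ring bearing a carboxylic acid. The moving part is C9-C10. No bond forms or breaks: this is the passage of two joined aromatic rings through a common plane. Of the four atoms beside the axis, C3 bears a methyl group, C1 bears a hydrogen, C2 bears a methoxy group and C4 bears a hydrogen. Both energies and geometries stem from OrbMol v2, a neural network potential. In the flat form C2 lines up with C1, and C4 with C3. Only this passage was computed, not the one that brings C2 past C3.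

The forecaster began from each ring holding a single real ortho group and judged this form the easier of the planar passages, because the methoxy met H1 and the methyl met H4, and the large groups never met each other. It still counted simultaneous clashes of a substituent against a hydrogen, and it took the methyl against H4 as the harder, since the methyl was bulky and could not rotate out of the way. The methoxy seemed gentler, as O7 was small and its methyl could point away from the bond, leaving the oxygen alone to press on H1. The forecaster noted that H1 was somewhat buttressed by the neighbouring ring nitrogen with its isopropyl, while the plain hydrogens on the outer side of C3 and C2 added little. Bowing of the rings and splaying of the exocyclic bonds, it reasoned, relieved strain in the transition state and kept the barrier moderate, well below the value for hindered atropisomers, with rotation quick. For the start, it judged that the ortho groups pushed the rings towards perpendicular, while conjugation and the small oxygen held the twist a little short of that.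

Turn now to the calculation, beginning with the geometry. The twist about C9-C10 moves from about 60° through 1° at the transition state to about 70°. At the transition state the dihedral angle C2-C9-C10-C3 comes to 180°. Where C2 passes C1, O7···H1 closes to 1.89 Å in the transition state. Where C4 passes C3, the nearest approach is H4···H8 at 1.89 Å. C9-C10 comes to 1.51 Å at the transition state, against 1.49 Å in the first minimum and 1.49 Å in the second minimum. The angle C9-C10-C3 reads 125° in the transition structure, against 122° in the first minimum and 121° in the second minimum. Numbers mean gas-phase electronic energy, measured from the first minimum, unless said otherwise. The passage crosses a saddle point 12.6 kcal/mol above the start in electronic energy and carries a free energy barrier of 14.9 kcal/mol at 298 K (Grimme's treatment of low modes). The barrier belongs to one starting conformer. The end minus the start is 0.8 kcal/mol in electronic energy, too little to call one the lower. In free energy at 298 K, end minus start is 0.2 kcal/mol. The potential mimics ωB97M-V in def2-TZVPD. On the barrier in electronic energy the forecaster said 13.0 kcal/mol, which is 0.4 kcal/mol too high. On the twist at the start the forecaster named 67°, which is about 7° too wide.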